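Picture yourself handed only the drawn structures. The forecaster thought at once of a four-centre rearrangement, in which nitrogen would change partners within a small ring. Before we hear the rest of that reasoning, read the drawing for yourself.

The reactant is `C=[CH:8][O:4][CH2:2][NH:7]C(N)N`. In it O4 is bonded both to the vinyl carbon C8 and to the methylene carbon C2, and C2 carries the nitrogen N7. The products are `C=[CH:8][NH:7]C(N)N` and `[O:4]=[CH2:2]`. Which bonds must change? N7-C8 forms. C8-O4 breaks. C2-N7 breaks. C2-O4 rises to a double bond. The reacting atoms make a ring of four atoms at the transition state.

Now the forecast. The forecaster reasoned that a ring this small would align the reacting atoms poorly, so the barrier should be high. It reasoned that the lone pair on nitrogen could help by attacking the vinyl carbon, and that the lone pairs on oxygen should help the leaving fragment. The forecaster argued that the two further amino groups would steady positive charge building on nitrogen. Against this, the forecaster judged that the vinyl carbon would be a poor place for a nucleophile to attack. It expected these heteroatom lone pairs to bring the barrier below that of a plain hydrocarbon shift of the same kind.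

What about the geometry? The forecaster expected both carbon-nitrogen bonds to be stretched at the saddle point, with lengths that should be almost equal. It assumed that the bond changes would be synchronous and that the energy balance would tilt only mildly to one side. The forecaster concluded that the transition state would be central.

Turn to the calculation, geometry before energy. The saddle point shows N7-C8 at 1.68 Å and C8-O4 at 1.70 Å and C2-N7 at 1.50 Å at the transition state. To judge how far each bond has changed you need a yardstick: the bond orders are of Wiberg's kind, in the IAO basis and the charges are IAO charges, at B3LYP-D3(BJ)/def2-SVP on the data set's geometries. The calculation gives a bond order of 0.67 for N7-C8 at the transition state, a bond order of 0.59 for C8-O4 and a bond order of 0.91 for C2-N7. On how far each has come: N7-C8 stands at 58% of its change in bond order, and C8-O4 stands at 45% of its change in bond order. And the bond from nitrogen to the methylene carbon? Here C2-N7 stands at 14% of its change in bond order. Setting the two carbon-nitrogen bonds side by side, N7-C8 is further along than C2-N7 at the transition state. For the ring as a whole, on average the three forming and breaking bonds stand at 39% of their change in bond order at the transition state, and the calculation gives a synchronicity of 0.69 at the transition state. The guess that the bond changes would be synchronous does not hold: C2-N7 lags well behind.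

How high is the saddle point? For everything that comes next, the level is B3LYP-D3/TZVP in the gas phase and the energies are given in electronic energy, unless something else is named; a barrier is counted from the reactant as the data set optimised it on its own. The energies are the RGD1 data set's own, at B3LYP-D3/TZVP; the set assigned the saddle point to this reaction with a trained classifier and reports no path followed from it at a DFT level; bond orders and charges are ours, at B3LYP-D3(BJ)/def2-SVP on the data set's geometries. The calculation gives a 59.3 kcal/mol barrier in electronic energy at B3LYP-D3/TZVP in the gas phase (above the reactant as the data set optimised it on its own). For the balance between the two sides it gives a reaction energy of 16.2 kcal/mol in electronic energy at B3LYP-D3/TZVP in the gas phase (between the molecules of the two sides, each as the data set optimised it on its own). At this level and counted this way, the calculation gives a larger tilt than the mild one forecast. For the back reaction, in which formaldehyde and the enamine rejoin, it gives a reverse barrier of 43.0 kcal/mol in electronic energy at B3LYP-D3/TZVP in the gas phase (above the separate products, each as the data set optimised it on its own).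

Now you can go through the guesses one at a time. On the height: the blind forecast of 38.0 kcal/mol for the barrier in electronic energy at B3LYP-D3/TZVP in the gas phase (above the reactant as the data set optimised it on its own) came out 21.3 kcal/mol too low. On the new bond to the vinyl carbon: the blind forecast of 1.95 Å for N7-C8 at the transition state came out 0.27 Å too long. On the bond that nitrogen gives up: the forecast of 1.98 Å for C2-N7 came out 0.48 Å too long. And on where the saddle point sits: the blind forecast that the transition state would be central does not hold: this is an early transition state.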